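Student: In `C[C:4]([CH3:7])=[CH:9][N-:3][N+:1]#[C:6]C1CC1>>C[C:4](=[CH2:7])/[CH:9]=[N:3]\[N:1]=[CH:6]\C1CC1`, which bonds have to be made and broken?

Tutor: H7-C6 has to form and H7-C7 has to break. The step drawn here, read from left to right, is a [1,6] shift of hydrogen from a methyl group, cis to the dipole on the far carbon of the vinyl group, to the nitrile carbon of an N-vinyl nitrile imine, giving an azine. This shift is one of two rival steps of this nitrile imine, and this calculation does not show it to beat the other, ring closure to a 4H-pyrazole. Let us read the reactant along its chain. C6 carries the cyclopropyl group and is drawn triple-bonded to N1, which bears the formal positive charge. N1 is joined to N3, which bears the formal negative charge. N3 is joined to C9, a carbon with one hydrogen, and C9 is double-bonded to C4. C4 carries two methyl groups, and C7, the carbon of the one that gives up H7, ends as a methylene end. The product is a neutral molecule. In it, C6 carries the former H7 beside the cyclopropyl group, and N1-C6 is drawn double where the reactant has it drawn triple. C9-N3 rises to a double bond, C4-C9 drops to a single bond, and C7-C4 rises to a double bond. Each barrier stands above the reactant at its lowest located minimum; the structures are the gas-phase ones throughout, and a solvent model is laid on them in single-point calculations; the level is B3LYP-D3(BJ)/def2-SVP throughout, and the kind of energy is electronic. This step's barrier stands at 25.1 kcal/mol in the gas phase and at 24.8 kcal/mol in a conductor-like polarizable continuum model of toluene, and the shift is -0.3 kcal/mol. Across the 99 steps counted in this class, the median shift of the barrier is -0.3 kcal/mol; eight of ten lie between -0.5 kcal/mol and -0.1 kcal/mol; this step is one of the counted; it lies within that span. When a further step of the class is taken up, its barrier in the gas phase less 0.3 kcal/mol stands for the one in the conductor-like model of toluene, the margin being 0.2 kcal/mol, the farthest that the span runs from its median; such a margin leaves the continuum model's own error aside; with 0.2 kcal/mol of margin on 0.3 kcal/mol, eight cases of ten share the sign of the shift, while its size runs from -0.5 kcal/mol to -0.1 kcal/mol: which way is settled, how far is not. For the step at hand, 25.1 kcal/mol less 0.3 kcal/mol gives 24.8 kcal/mol, the very value computed in the conductor-like model of toluene, to the tenth; had nothing been taken off, 0.3 kcal/mol would lie between the two.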